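Start with what sits at the reacting atoms in `C(OC[CH3:2])[CH:5]=[O:6]>>C1OC[CH2:2][C@H:5]1[OH:6]`: C5 is an aldehyde carbon, carrying one hydrogen, double-bonded to O6 and joined to a methylene group on the ether oxygen; C2 is the methyl end of the ethyl group on that same oxygen, and H2 is one of its three hydrogens. This step is classed by the bonds that change in it: a carbon-carbon bond forms, a hydrogen-oxygen bond forms, a carbon-hydrogen bond breaks and a carbon-oxygen double bond becomes a single bond; the other members are steps that start from one molecule, taken from two public data sets and computed anew, that share this pattern. Of a structure only the changing bonds, and which of them have an atom in common, decide on membership; 10 non-hydrogen atoms is the largest member's size. The reactant `[CH3:2]COC[CH:5]=[O:6]` is ethoxyacetaldehyde, one open chain; counted along it from C2 to C5 there are five heavy atoms: C2, a methylene carbon, the ether oxygen, a second methylene carbon, C5. H2 passes from carbon to oxygen: C2-H2 breaks and O6-H2 forms. The two chain ends get joined: C2-C5 forms, and C5-O6 drops to a single bond. At the saddle point the reacting atoms C2, H2, O6 and C5 make a ring of four atoms. The product `[OH:6][C@@H:5]1[CH2:2]COC1` is a tetrahydrofuran with a hydroxyl group on the ring: new is the five-membered ring of four carbons and one oxygen, in which C2 is a methylene carbon and C5 bears one hydrogen and the hydroxyl group made of O6 and the former H2. C5 is a stereocentre as drawn. Measured from the minimum at the reactant end of the path, the two barriers share one level, B3LYP-D3(BJ)/def2-SVP in the gas phase, which also gave geometries and harmonic frequencies; in this class one molecule passes through the saddle point. To the electronic barrier is added the change in zero-point energy, the energy that a molecule's vibrations keep even at absolute zero. This step has an electronic barrier of 81.3 kcal/mol; with zero-point energy it stands at 78.8 kcal/mol: a correction of -2.5 kcal/mol. 96 of this class's steps give a median correction of -3.5 kcal/mol; their middle four fifths span -4.5 kcal/mol to -2.6 kcal/mol; the step told here lies over that range. A margin of 1.0 kcal/mol around the electronic barrier less 3.5 kcal/mol took in at least four in five of these steps: keep it for a further step. Here: 77.8 kcal/mol with the median correction, 78.8 kcal/mol by the calculation: 1.0 kcal/mol apart, inside the margin; the margin is the longer of that range's two sides from the median, so a step beyond the end nearer the median can still lie inside it.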